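In `Fc1cc(F)cc([C:1]#[N+:4][CH2-:9])c1.C1CC[C:8](=[O:2])C1>>Fc1cc(F)cc([C:1]2=[N:4][CH2:9][O:2][C:8]23CCCC3)c1` the bonds that have to be made are C1-C8 and C9-O2. As drawn, from left to right, this step is a 1,3-dipolar cycloaddition of a nitrile ylide to a carbonyl group.

One partner on the left is the nitrile ylide `[CH2-:9][N+:4]#[C:1]c1cc(F)cc(F)c1`, a chain of C1, N4 and C9, with a triple bond from C1 to N4 and a single bond from N4 to C9. N4 carries the formal plus charge. C9, a methylene end with two hydrogens, carries the formal minus charge. C1 bears a phenyl ring with two fluorine atoms, each meta to C1. The other partner is cyclopentanone, `[O:2]=[C:8]1CCCC1`, a five-membered ring ketone whose carbonyl carbon is C8 and whose oxygen is O2. C8 has two ring methylene carbons beside it, and O2 has no other neighbour.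

On the right stands one neutral molecule, `Fc1cc(F)cc([C:1]2=[N:4][CH2:9][O:2][C:8]23CCCC3)c1`. A five-membered ring closes through C1, N4, C9, O2 and C8. C8-O2 drops to a single bond, and no pair of atoms bonded on the left comes apart. The link from C1 to N4 is a double bond in the product, and the formal charges are gone. C8 is the one atom shared by the new ring and the cyclopentane ring, a spiro centre with O2, C1 and two ring carbons around it. C9 stands between N4 and O2 with its two hydrogens.

A reaction energy is the difference between the separate, relaxed molecules of the two sides; one set of geometries, optimised at B3LYP-D3(BJ)/def2-SVP, serves both levels; electronic energies in the gas phase are used throughout. For this step the calculation gives a reaction energy of -56.3 kcal/mol at M06-2X/def2-TZVP and of -58.3 kcal/mol at ωB97M-V/def2-TZVP: a shift of -2.0 kcal/mol. Within the class, over 66 counted steps, the same change of level shifts the reaction energy by -1.6 kcal/mol in the median, by -2.2 kcal/mol to -1.0 kcal/mol in eight of ten; this step, one of those counted, lies inside that span. With a further step of this class in hand, the estimate of the reaction energy at ωB97M-V/def2-TZVP is the value at M06-2X/def2-TZVP less 1.6 kcal/mol; 0.6 kcal/mol is the margin, as far as that span reaches from the median; such a margin covers the move from one level to the other and says nothing of the error left at the second. Applied to this step, the rule turns -56.3 kcal/mol into -57.9 kcal/mol (less 1.6 kcal/mol); at ωB97M-V/def2-TZVP the calculation gives -58.3 kcal/mol; the two values lie 0.4 kcal/mol apart, inside the margin; taken over unchanged, the value at M06-2X/def2-TZVP would lie 2.0 kcal/mol from the one at ωB97M-V/def2-TZVP.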